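`C[C:9]#[N+:5][O-:1].O=C1CCC[CH:7]=[C:6]1Cl`

Put the four drawings side by side and look at the atoms that will react. Every member uses the same dipole, the nitrile oxide `C[C:9]#[N+:5][O-:1]`: a methyl group on C9, then N5, then O1, with a formal positive charge on N5 and a formal negative charge on O1. Its partner is a six-membered ring ketone with one double bond, C6-C7, placed next to the carbonyl group. C6 is the ring carbon bonded directly to the carbonyl carbon, and it bears the group that varies. C7 bears a hydrogen and is joined to a ring methylene.

So what sits on C6? In the chloro member, `O=C1CCC[CH:7]=[C:6]1Cl`, you find chlorine. In the fluoro member, `O=C1CCC[CH:7]=[C:6]1F`, you find fluorine. The methyl member, `C[C:6]1=[CH:7]CCCC1=O`, has a methyl group there, and the methoxy member, `CO[C:6]1=[CH:7]CCCC1=O`, has a methoxy group bound through its oxygen. You can sort the four by the atom that touches C6: two halogens, one oxygen, one carbon. The change stands directly on a reacting atom, and C7 looks the same in all four.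

What happens in every case? C9-C6 forms and O1-C7 forms, two new bonds, and C6-C7 drops to a single bond while C9-N5 drops from a triple to a double bond. Here is the chloro case with its labels: `C[C:9]#[N+:5][O-:1].O=C1CCC[CH:7]=[C:6]1Cl>>C[C:9]1=[N:5][O:1][C@H:7]2CCCC(=O)[C@@:6]12Cl`. At the transition state the reacting atoms form a ring of five atoms. In the drawn product C9, N5, O1, C7 and C6 make up a new ring, and it shares C6-C7 with the six-membered ring. In every product C6 bears the varying group, C9, C7 and the carbonyl carbon.

Now, what would you forecast from the drawings alone? The forecaster reasoned that a nitrile oxide would react best with an electron-poor alkene. It expected that groups withdrawing electron density from the double bond would lower the barrier, and that pi donors feeding density into the ring ketone would raise it. The forecaster judged that fluoro would have the lowest barrier, with strong inductive withdrawal and a cheap change to tetrahedral at C6. It thought that chloro would come next as a withdrawing group and a somewhat better lone-pair donor, but that last premise is mistaken: fluorine is a better pi donor to an alkene than chlorine is. It reasoned that methyl would be a mild donor and would be slower than both halogens. The forecaster expected that methoxy would be the strongest pi donor of the four and would have the highest barrier.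

Time to turn to the calculation. Energies are given in electronic energy at ωB97M-V/def2-TZVP//B3LYP-D3(BJ)/def2-SVP in the gas phase, unless something else is named, and a barrier is counted from the separated molecules.

How high are the four barriers? The blind forecast that the barriers would rise in the order the fluoro member, the chloro member, the methyl member and the methoxy member does not hold: in rising order of the barrier in electronic energy above the separated molecules at ωB97M-V/def2-TZVP//B3LYP-D3(BJ)/def2-SVP in the gas phase: the chloro member, 9.4 kcal/mol; the methyl member, 10.6 kcal/mol, and the fluoro member, 10.8 kcal/mol, about the same; the methoxy member, 12.5 kcal/mol. Across the series you are looking at a range of 3.1 kcal/mol between the lowest and the highest value of the barrier in electronic energy above the separated molecules at ωB97M-V/def2-TZVP//B3LYP-D3(BJ)/def2-SVP in the gas phase in the series.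

Does the overall reaction energy move with these barriers? Take the four values one at a time. The calculation gives a reaction energy for the chloro member of -43.9 kcal/mol in electronic energy between the separate, relaxed molecules of the two sides at ωB97M-V/def2-TZVP//B3LYP-D3(BJ)/def2-SVP in the gas phase. Alongside it stands a reaction energy for the fluoro member of -45.2 kcal/mol in electronic energy between the separate, relaxed molecules of the two sides at ωB97M-V/def2-TZVP//B3LYP-D3(BJ)/def2-SVP in the gas phase. Then comes a reaction energy for the methyl member of -44.2 kcal/mol in electronic energy between the separate, relaxed molecules of the two sides at ωB97M-V/def2-TZVP//B3LYP-D3(BJ)/def2-SVP in the gas phase. You can set beside these a reaction energy for the methoxy member of -42.2 kcal/mol in electronic energy between the separate, relaxed molecules of the two sides at ωB97M-V/def2-TZVP//B3LYP-D3(BJ)/def2-SVP in the gas phase.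

Now go to the transition state itself. For what comes next, charges are IAO charges and bond orders are Wiberg bond orders in the IAO basis, at B3LYP-D3(BJ)/def2-SVP.

How far has the addition come at that point? The transition state is early in all four members. And how do the two new bonds compare inside each member? At the transition state of the chloro member, O1-C7 and C9-C6 are about equally far along, and O1-C7 and C9-C6 are about equally far along at the transition state of the fluoro member. O1-C7 and C9-C6 are about equally far along at the transition state of the methyl member, and O1-C7 and C9-C6 are about equally far along at the transition state of the methoxy member.

What are the actual distances? Take the carbon end of the dipole to begin with. In rising order of the length of C9-C6 at the transition state: the fluoro member, 2.18 Å, and the methoxy member, 2.18 Å, about the same; the chloro member, 2.22 Å, and the methyl member, 2.24 Å, about the same. At the oxygen end, in rising order of the length of O1-C7 at the transition state: the chloro member, 2.11 Å; the methoxy member, 2.15 Å, and the methyl member, 2.15 Å, and the fluoro member, 2.16 Å, about the same.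

Now the charges, atom by atom. Start with C6, the carbon that carries the varying group. In rising order of the charge on C6 at the transition state: the chloro member, -0.10 e; the methyl member, -0.07 e; the methoxy member, 0.11 e; the fluoro member, 0.19 e.

Does the barrier go along with the charge on C6?

Among the four members, in four of the five pairs that differ in both, the lower barrier in electronic energy above the separated molecules at ωB97M-V/def2-TZVP//B3LYP-D3(BJ)/def2-SVP in the gas phase goes with the more negative charge on C6 at the transition state, in the other one with the more positive.

Now move along the old double bond to its other carbon, C7. There, in rising order of the charge on C7 at the transition state: the methoxy member, -0.10 e, and the fluoro member, -0.09 e, about the same; the chloro member, -0.05 e, and the methyl member, -0.05 e, about the same.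

Does the barrier go along with the charge on C7?

Among the four members, in every pair that differs in both, the lower barrier in electronic energy above the separated molecules at ωB97M-V/def2-TZVP//B3LYP-D3(BJ)/def2-SVP in the gas phase goes with the less negative charge on C7 at the transition state; in two further pairs the barrier differs though that charge does not.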